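`CN1[CH2:5][C:9](c2cccc(Cl)c2)=[C:1](C)[CH2:8]1`

H5-C5 and C8-H8 have to be broken and H5-H8 has to be made in `CN1[CH2:5][C:9](c2cccc(Cl)c2)=[C:1](C)[CH2:8]1>>Cn1[cH:5][c:9](-c2cccc(Cl)c2)[c:1](C)[cH:8]1.[H][H]`. As drawn, from left to right, this step is a loss of dihydrogen from a five-membered ring (a 1,4-elimination across the ring).

The reactant, `C[C:1]1=[C:9](c2cccc(Cl)c2)[CH2:5]N(C)[CH2:8]1`, is a five-membered ring of four carbons and one nitrogen. The ring nitrogen carries a methyl group and is bonded to C5 and C8, each of which is a methylene carbon. C5 is bonded to C9, C8 is bonded to C1, and the one ring double bond as drawn is C9-C1. C9 bears a phenyl ring with a chlorine at its meta position, and C1 bears a methyl group. Neither C9 nor C1 carries a hydrogen. The two hydrogens that leave are H5 on C5 and H8 on C8, one from each methylene carbon, and these two carbons have no bond between them. No atom bears a formal charge on either side of the reaction.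

H5-C5 breaks, C8-H8 breaks and H5-H8 forms, which gives dihydrogen, `[H][H]`. Within the ring, C5-C9 rises to a double bond, C1-C8 rises to a double bond, and C9-C1 drops to a single bond. The other product, `C[c:1]1[cH:8]n(C)[cH:5][c:9]1-c1cccc(Cl)c1`, is a pyrrole in which C5 and C8 each bear one hydrogen, while the chlorophenyl group stays on C9 and the methyl group stays on C1.

Electronic energies in the gas phase, barriers from the reactant at its lowest located minimum; both levels on geometries from B3LYP-D3(BJ)/def2-SVP. The barrier of this step: 45.6 kcal/mol at B3LYP-D3(BJ)/def2-SVP; 46.4 kcal/mol at B3LYP-D3(BJ)/def2-TZVP; the move, +0.8 kcal/mol. Over 149 steps of the class, computed alike, that change has a median of +0.9 kcal/mol; its middle eight tenths run from +0.3 kcal/mol to +1.7 kcal/mol: this step lies inside that span. For a next step of this class computed alike: add the class's median to the barrier at B3LYP-D3(BJ)/def2-SVP and allow for 0.8 kcal/mol: so near the sum came to the barrier at B3LYP-D3(BJ)/def2-TZVP in eight of ten or more of these steps. On this step itself 45.6 kcal/mol with the median added gives 46.5 kcal/mol, 0.1 kcal/mol from the 46.4 kcal/mol at B3LYP-D3(BJ)/def2-TZVP: within that allowance.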